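How can this alcohol pass two of its hydrogens to this aldehyde, and what happens to each bond on the way?

Good question. Let us start with what is drawn: `Brc1ccc([CH2:5][OH:6])cc1.COC[CH:9]=[O:4]>>Brc1ccc([CH:5]=[O:6])cc1.COC[CH2:9][OH:4]`. In the alcohol, C5 carries H5, the oxygen O6 and a benzene ring with a bromine atom opposite the point of attachment, and O6 carries H6. In the aldehyde, C9 is double-bonded to O4, and its neighbour is a methylene group that bears a methoxy group.

As drawn, from left to right, this step is an uncatalysed transfer of two hydrogens from an alcohol to a carbonyl group.

Two bonds form, H5-C9 and H6-O4, and two break, H5-C5 and O6-H6. As drawn, C5-O6 rises to a double bond and C9-O4 drops to a single bond. So H5 moves from C5 to C9, and H6 moves from O6 to O4.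

Let us hear a forecaster who had only the structures to go on. The forecaster reasoned that both hydrogens would move through one cyclic arrangement. It thought that a transfer with no metal or acid to polarise the carbonyl group would be costly, and it expected a barrier to match. The forecaster expected the step to be slightly downhill, and it reasoned that the transition state should be central. It argued that the light proton H6 would travel a short path, and it expected H6-O4 to change before H5-C9. The path should run in one stage through a single transition state.

Now to the calculation, where the level is B3LYP-D3(BJ)/def2-SVP in the gas phase, the energies are given in electronic energy and a barrier is counted from the complex of the two partners, unless something else is named. Charges are IAO charges and bond orders are Wiberg bond orders in the IAO basis.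

Keep your eye on H5 and H6 and on the atoms they leave and reach: at 25% of the stretch of the path in which the bonds change, the electronic energy at B3LYP-D3(BJ)/def2-SVP in the gas phase is 16.6 kcal/mol above the complex of the two partners, with H5-C9 at 1.66 Å (bond order 0.13), H6-O4 at 1.49 Å (0.16), H5-C5 at 1.13 Å (0.79), O6-H6 at 0.99 Å (0.71).

Where does the transition state lie? The transition state comes at 45% of the stretch of the path in which the bonds change. On its character, the blind forecast that the transition state would be central holds: early or late is judged here by the bond orders: on average the four forming and breaking bonds have come 47% of their way at the transition state (early under 40%, late over 60%), which makes it central; the place on the way, in per cent of the stretch, is a second measure.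

How high is the climb? The calculation gives a barrier that comes to 32.7 kcal/mol above the complex of the two partners, in electronic energy at ωB97M-V/def2-TZVP//B3LYP-D3(BJ)/def2-SVP in the gas phase. Then the path's own figure is a barrier that comes to 26.7 kcal/mol above the complex of the two partners, in electronic energy at B3LYP-D3(BJ)/def2-SVP in the gas phase. The blind forecast of 32.0 kcal/mol for the barrier in electronic energy above the complex of the two partners at B3LYP-D3(BJ)/def2-SVP in the gas phase lies 5.3 kcal/mol over the calculated value.

Do H5-C5 and O6-H6 change in step? Along the path H5-C5 and O6-H6 change together.

And the two forming bonds, H5-C9 and H6-O4? The blind forecast that H6-O4 would change before H5-C9 along the path stays open: the calculation does not settle it.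

For the route as a whole, the forecast that the path would run in one stage holds: the path runs in one stage.

Now look again at H5 and H6, beyond the transition state: at 77% of the stretch of the path in which the bonds change, the electronic energy at B3LYP-D3(BJ)/def2-SVP in the gas phase is 9.2 kcal/mol above the complex of the two partners, with H5-C9 at 1.11 Å (bond order 0.86), H6-O4 at 0.98 Å (0.74), H5-C5 at 1.81 Å (0.07), O6-H6 at 1.55 Å (0.13). At 77% of that stretch the path is not yet at its end: the energy there lies 10.3 kcal/mol above the minimum at the product end of the path. Overall, the step has a reaction energy of -1.1 kcal/mol between the minima at the two ends of the path, in electronic energy at B3LYP-D3(BJ)/def2-SVP in the gas phase.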